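Which groups sit on the reacting atoms? The step as drawn is `N#Cc1cccc([C@H:5]2[CH:1]=[CH:10][CH2:3][CH:4]=[CH:6]2)c1>>N#Cc1cccc(-[c:5]2[cH:1][cH:10][cH:3][cH:4][cH:6]2)c1.[H][H]`. C5 carries H5 and an aryl ring with a cyano group in the meta position. C3 carries H3 and one further hydrogen. These two saturated carbons face each other across a six-membered ring, and the double bonds C1-C10 and C4-C6 stand between them.

Which bonds must change? C5-H5 and C3-H3 break, and H5-H3 forms. On the right-hand side the six-membered ring is drawn as a benzene ring, and dihydrogen stands apart from it. As drawn, from left to right, this step is a loss of dihydrogen from a cyclohexa-1,4-diene to an arene.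

How costly should that be? The forecaster pictured both hydrogens departing together through one symmetric saddle point. It reasoned that two carbon-hydrogen bonds, which it mistook for strong ones though both are doubly allylic and weak for their kind, would have to weaken before the new ring repaid the cost. It judged the cyano group too remote to matter. The forecaster reasoned that the bonds lost and won in the parent ring would nearly cancel. It expected the conjugation of the two rings to make the whole step mildly downhill.

How high is the climb? Energies are given in electronic energy at ωB97M-V/def2-TZVP//B3LYP-D3(BJ)/def2-SVP in the gas phase, unless something else is named, and a barrier is counted from the reactant at its lowest located minimum. The calculation finds a barrier in electronic energy above the reactant at its lowest located minimum at ωB97M-V/def2-TZVP//B3LYP-D3(BJ)/def2-SVP in the gas phase that comes to 49.0 kcal/mol. The blind forecast of 47.0 kcal/mol for the barrier in electronic energy above the reactant at its lowest located minimum at ωB97M-V/def2-TZVP//B3LYP-D3(BJ)/def2-SVP in the gas phase was 2.0 kcal/mol too low, which counts as a hit.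

What becomes of that number once vibrations and heat enter? The first correction gives a barrier in electronic energy with zero-point energy above the reactant at its lowest located minimum at ωB97M-V/def2-TZVP//B3LYP-D3(BJ)/def2-SVP in the gas phase that comes to 43.9 kcal/mol. The enthalpy of activation is the heat content of the saddle point minus that of the reactant, at constant pressure, with vibrational and thermal motion included. For this step the computed value is a barrier in enthalpy above the reactant at its lowest located minimum at ωB97M-V/def2-TZVP//B3LYP-D3(BJ)/def2-SVP in the gas phase that comes to 43.4 kcal/mol. Next comes a barrier in free energy (harmonic, 1 atm) above the reactant at its lowest located minimum at ωB97M-V/def2-TZVP//B3LYP-D3(BJ)/def2-SVP in the gas phase that comes to 45.0 kcal/mol. Beside it stands a barrier in free energy (harmonic, 1 M) above the reactant at its lowest located minimum at ωB97M-V/def2-TZVP//B3LYP-D3(BJ)/def2-SVP in the gas phase that comes to 45.0 kcal/mol. The soft vibrations get a treatment of their own in the last two values. One is a barrier in free energy (low modes after Grimme, 1 atm) above the reactant at its lowest located minimum at ωB97M-V/def2-TZVP//B3LYP-D3(BJ)/def2-SVP in the gas phase that comes to 44.5 kcal/mol. The other is a barrier in free energy (low modes after Grimme, 1 M) above the reactant at its lowest located minimum at ωB97M-V/def2-TZVP//B3LYP-D3(BJ)/def2-SVP in the gas phase that comes to 44.5 kcal/mol.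

What does a change of method do on unchanged structures? Keeping the structures of the saddle point and of the minima on both sides as B3LYP-D3(BJ)/def2-SVP gave them, the barrier in electronic energy above the reactant at its lowest located minimum in the gas phase is 45.6 kcal/mol at B3LYP-D3(BJ)/def2-SVP, 48.0 kcal/mol at B3LYP-D3(BJ)/6-31G(d), 50.5 kcal/mol at M06-2X/6-31G(d), 44.9 kcal/mol at PBE0-D3(BJ)/def2-TZVP and 49.0 kcal/mol at ωB97M-V/def2-TZVP. In electronic energy in the gas phase, the change from B3LYP-D3(BJ)/def2-SVP to B3LYP-D3(BJ)/6-31G(d)//B3LYP-D3(BJ)/def2-SVP raises the barrier, counted from the reactant at its lowest located minimum, by 2.5 kcal/mol. In electronic energy in the gas phase, the change from B3LYP-D3(BJ)/def2-SVP to M06-2X/6-31G(d)//B3LYP-D3(BJ)/def2-SVP raises the barrier, counted from the reactant at its lowest located minimum, by 5.0 kcal/mol. In electronic energy in the gas phase, the change from B3LYP-D3(BJ)/def2-SVP to PBE0-D3(BJ)/def2-TZVP//B3LYP-D3(BJ)/def2-SVP moves the barrier, counted from the reactant at its lowest located minimum, by 0.6 kcal/mol, which counts as about the same.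

What does a surrounding continuum do? Two polar and two nonpolar cases settle this question. Going from the gas phase to a conductor-like polarizable continuum model of acetonitrile at B3LYP-D3(BJ)/def2-SVP, in electronic energy, moves the barrier, counted from the reactant at its lowest located minimum, by 0.3 kcal/mol, which counts as about the same. Going from the gas phase to the SMD (solvation model based on density) continuum model of acetonitrile at B3LYP-D3(BJ)/def2-SVP, in electronic energy, moves the barrier, counted from the reactant at its lowest located minimum, by 0.1 kcal/mol, which counts as about the same. Going from the gas phase to a conductor-like polarizable continuum model of toluene at B3LYP-D3(BJ)/def2-SVP, in electronic energy, moves the barrier, counted from the reactant at its lowest located minimum, by 0.2 kcal/mol, which counts as about the same. Going from the gas phase to the SMD (solvation model based on density) continuum model of toluene at B3LYP-D3(BJ)/def2-SVP, in electronic energy, moves the barrier, counted from the reactant at its lowest located minimum, by 0.1 kcal/mol, which counts as about the same.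

Where does the step lead? The calculation arrives at a reaction energy in electronic energy between the minima at the two ends of the path at ωB97M-V/def2-TZVP//B3LYP-D3(BJ)/def2-SVP in the gas phase that comes to -2.6 kcal/mol. Beside it stands a reaction energy in electronic energy between the minima at the two ends of the path at B3LYP-D3(BJ)/def2-SVP in the gas phase that comes to -6.0 kcal/mol. For the molecules on their own, the value is a reaction energy in electronic energy between the separate, relaxed molecules of the two sides at ωB97M-V/def2-TZVP//B3LYP-D3(BJ)/def2-SVP in the gas phase that comes to -1.4 kcal/mol. On the overall balance, the blind forecast of -3.0 kcal/mol for the reaction energy in electronic energy between the separate, relaxed molecules of the two sides at ωB97M-V/def2-TZVP//B3LYP-D3(BJ)/def2-SVP in the gas phase was 1.6 kcal/mol too low, which counts as a hit.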